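At the reactant end of the path no bond has started to change, and there are two separate molecules to look at, a diazo ketone and cyanoacetylene. Drawn with labels on the reacting atoms, the step runs `CC(=O)[C:8](C)=[N+:2]=[N-:7].N#C[C:6]#[CH:1]>>CC(=O)[C@@:8]1(C)[N:2]=[N:7][CH:1]=[C:6]1C#N`. As drawn, from left to right, this step is a 1,3-dipolar cycloaddition of a diazo compound to an alkyne.

Start with the diazo compound. C8 is the diazo carbon, and it carries a methyl group and an acetyl group, so the carbonyl of a ketone stands directly next to a reacting carbon. C8 is double-bonded to N2, and N2 is double-bonded to N7. The formal charges are drawn as plus on N2 and minus on N7. N7 is the end of the chain and carries no substituent, and N2 carries none either.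

Now the alkyne, a chain of four heavy atoms. C1 is the terminal alkyne carbon and bears one hydrogen. C6 is the inner alkyne carbon and bears the cyano group. The two ends of the triple bond are therefore different, and it matters which one goes where.

Two bonds form. C8-C6 is the new bond from the diazo carbon to the carbon bearing the cyano group. N7-C1 is the new bond from the end nitrogen to the carbon bearing the hydrogen. No bond breaks as drawn. C8-N2, a double bond in the diazo compound, drops to a single bond. C6-C1, a triple bond in the alkyne, is a double bond in the product. N2-N7 is drawn as a double bond on both sides, and the formal charges are gone from the product as drawn.

The product is a ring of five atoms, running C8, N2, N7, C1, C6 and back to C8. C8 has become a ring carbon with four single bonds, to the methyl group, the acetyl group, N2 and C6. The cyano group stays on C6, right beside C8, and the hydrogen stays on C1.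

Where between these two ends does the saddle point lie?

A bond's progress is the share made of its change in Wiberg bond order from end to end of the path; the energies, electronic, in the gas phase, at B3LYP-D3(BJ)/def2-SVP, count from the complex of the two partners. The barrier comes to 17.9 kcal/mol, the reaction energy to -35.6 kcal/mol. The saddle point has C8-C6 at 2.32 Å (bond order 0.26) and N7-C1 at 2.08 Å (bond order 0.37). On the mean the two forming bonds have come 30% of their way at the saddle point; the 233 steps of its class computed alike show a median of 27%, eight of ten between 23% and 30%: this step lies at the upper edge of that span, within a point of its end. These steps split at their median reaction energy, -44.0 kcal/mol: the more downhill half has its saddle points at a median of 25%, the other half at 28%: in this class the bonds have come less far at the saddle points of the more downhill steps; this step is of the less downhill half. Three classes, computed alike and ordered by their median reaction energies, each with that median and, behind it, the median of how far the bonds have come at its saddle points: this step's own class, 233 steps: -44.0 kcal/mol, 27%; 45 steps of the kind a 1,3-dipolar cycloaddition of an azimine to an alkene: -26.9 kcal/mol, 39%; 45 steps of the kind a loss of dihydrogen from a cyclohexa-1,4-diene to an arene: -3.4 kcal/mol, 47%. Eight of ten or more of the steps of this step's class keep within 4 points of its median; allow for as much on a next step of the class; less far the more downhill that next step is.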